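`Fc1ccccc1[C:4]#[N+:1][S-:5].C[C:7]#[C:2]Br>>C[c:7]1[c:4](-c2ccccc2F)[n:1][s:5][c:2]1Br`

`Fc1ccc([C:4]#[N+:1][S-:5])cc1.C[C:7]#[C:2]Br>>C[c:7]1[c:4](-c2ccc(F)cc2)[n:1][s:5][c:2]1Br`

Taken from left to right as drawn, each of the two reactions is a 1,3-dipolar cycloaddition of a nitrile sulfide to an alkyne.

The single change between the two structures is the place of the fluorine atom on the benzene ring bonded to C4. In the 2-fluorophenyl member the fluorine stands on a ring carbon adjacent to the one bonded to C4; in the 4-fluorophenyl member it stands on the ring carbon opposite that one. On the left-hand side of each reaction are two separate molecules. One is the nitrile sulfide, the chain C4, N1, S5, with a triple bond C4-N1, a formal positive charge on N1 and a formal negative charge on S5. The other is the alkyne, with a triple bond C7-C2, a methyl group on C7 and a bromine atom on C2. On the right-hand side of each reaction is one molecule with a five-membered ring of C7, C4, N1, S5 and C2. The new bonds are C4-C7 and S5-C2. The triple bonds C4-N1 and C7-C2 are gone, both pairs of atoms now being joined within the ring, and so are the formal charges. The fluorophenyl group is bonded to C4 on both sides, at the carbon end of the chain on the left and between N1 and C7 in the ring on the right. The fluorine atom itself stands further off from C4 in both members, on the benzene ring.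

The reaction energies compared are electronic ones, for the gas phase; for both members the reaction energy is taken between the separate, relaxed molecules of the two sides, right-hand side less left-hand side; the structures of reactants and products were optimised once, at B3LYP-D3(BJ)/def2-SVP, and both levels use them; which member has the lower, that is the more negative, reaction energy is said only for differences above 1.0 kcal/mol. At B3LYP-D3(BJ)/def2-SVP the reaction energy of the 2-fluorophenyl member is -80.7 kcal/mol and that of the 4-fluorophenyl member -79.9 kcal/mol, 0.8 kcal/mol from each other: no lower member is named. At ωB97M-V/def2-TZVP, -88.7 kcal/mol is computed as the reaction energy of the 2-fluorophenyl member, -87.5 kcal/mol as that of the 4-fluorophenyl member, so that the 2-fluorophenyl member lies 1.2 kcal/mol lower. The difference, the 4-fluorophenyl member's reaction energy less the 2-fluorophenyl member's, is itself a reaction energy: that of a formal exchange, the 4-fluorophenyl member's reaction run forwards and the 2-fluorophenyl member's run backwards. The 2-fluorophenyl member's reaction energy shifts by -8.0 kcal/mol between B3LYP-D3(BJ)/def2-SVP and ωB97M-V/def2-TZVP; the 4-fluorophenyl member's shifts by -7.6 kcal/mol: the difference goes from +0.8 kcal/mol to +1.2 kcal/mol, a change of 0.4 kcal/mol. In this class, where 363 pairs of 281 reactions are counted, a pair's difference changes by a median of 0.5 kcal/mol, against 6.6 kcal/mol for a reaction energy alone, both as sizes; in eight pairs out of ten the change is 1.1 kcal/mol or less; of 186 pairs with a lower member at B3LYP-D3(BJ)/def2-SVP, that member is still the lower at ωB97M-V/def2-TZVP in 164, the other one in 6, and the call is too close in 16; this pair is one of the pairs counted for the class. Looking ahead to the next pair of this class, take the difference at ωB97M-V/def2-TZVP to be its value at B3LYP-D3(BJ)/def2-SVP: within 1.1 kcal/mol of that value eight times out of ten; in 164 of the 186 ranked pairs the lower member stays the same; single reaction energies are shifted at least twice as much, 6.6 kcal/mol against 0.5 kcal/mol in the median; the accuracy of either level is not what these counts test. The rule, applied to this pair, misses by 0.4 kcal/mol, within the 1.1 kcal/mol allowed; the call is too close at B3LYP-D3(BJ)/def2-SVP; at ωB97M-V/def2-TZVP the lower reaction energy belongs to the 2-fluorophenyl member.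

How often such an estimate holds was counted on some computed cases of the class; for further cases it may hold less often.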